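Faced with `CC[C:8]#[N+:3][CH2-:4].C=[C:6]=[CH2:9]>>C=[C:6]1[C:8](CC)=[N:3][CH2:4][CH2:9]1`, the forecaster reasoned that the molecule on the left should give electrons from a high-lying filled orbital to the molecule on the right. As drawn, from left to right, this step is a 1,3-dipolar cycloaddition of a nitrile ylide to an alkene. Partner A is `[CH2-:4][N+:3]#[C:8]CC`, which bears N3, C4 and C8, and partner B is `C=[C:6]=[CH2:9]`, which bears C6 and C9.

The drawing settles a few things. C8 carries the ethyl group, C6 is the central carbon of partner B and C9 is one of its ends. C8-C6 and C4-C9 are the two bonds that form, and a five-membered ring closes around N3. C6-C9 drops to a single bond, N3-C8 drops from a triple to a double bond, and a methylene group stays on C6 outside the ring.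

What has to be known before anything else? Where the new bonding goes, and what the climb costs. The forecaster expected new bonding to go best onto C6, since attack there would develop allylic stabilization across the remaining double bond. It reasoned that C8-C6 should be the shorter contact at the transition state and that C4-C9 should be the longer one. The forecaster judged partner B a stiff and only moderate acceptor. It reasoned that the bending of both partners should keep the barrier from vanishing, and that the match between them should restrain it. The forecaster concluded that the transition state should stand central on the path.

Is there one saddle point to ask about? The path has a single stage, and the saddle point has a single imaginary frequency of 304i cm-1.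

How long are the two contacts there? The optimised structure has C8-C6 at 2.38 Å at the transition state. The forecast of 2.22 Å for C8-C6 proved 0.16 Å too short. At the terminal carbon of partner B the geometry shows C4-C9 at 2.66 Å. The forecast of 2.38 Å for C4-C9 proved 0.28 Å too short. For scale, the path ends with C8-C6 at 1.49 Å at the product end of the path and C4-C9 at 1.55 Å.

Lengths alone leave open how much bonding exists at that point. Charges are IAO charges and bond orders are Wiberg bond orders in the IAO basis, at B3LYP-D3(BJ)/def2-SVP. The calculation finds a bond order of 0.22 for C8-C6 at the transition state and a bond order of 0.20 for C4-C9. The two forming bonds have made 20% of their change in bond order on average. How evenly is that progress shared? At the transition state, C8-C6 and C4-C9 are about equally far along, with a synchronicity of 0.98 at the transition state. The blind forecast that the transition state would be central does not hold: the saddle point is early.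

How much charge crosses between the partners at the saddle point? Partner A has given up 0.13 e of charge at the transition state, and partner B has taken up 0.13 e of charge at the transition state. Which pair of frontier orbitals stands nearer? The gap from the HOMO of partner A to the LUMO of partner B at B3LYP-D3(BJ)/def2-SVP, 5.5 eV, is smaller than the gap from the HOMO of partner B to the LUMO of partner A at B3LYP-D3(BJ)/def2-SVP, 7.3 eV.

That leaves the energies, and their convention has to be fixed. The setting, unless another is named: electronic energy, ωB97M-V/def2-TZVP//B3LYP-D3(BJ)/def2-SVP, the gas phase, with a barrier measured from the separated molecules. How much energy separates the two ends of the step? The computed answer is a reaction energy of -90.4 kcal/mol at ωB97M-V/def2-TZVP//B3LYP-D3(BJ)/def2-SVP in the gas phase, in electronic energy, between the separate, relaxed molecules of the two sides. What does it cost to reshape the partners, and what does their contact return? The 8.2 kcal/mol of electronic energy to distort partner A, the 6.5 kcal/mol of electronic energy to distort partner B and the electronic interaction energy of -9.7 kcal/mol between them add up to the barrier of 5.0 kcal/mol in electronic energy above the separated molecules at B3LYP-D3(BJ)/def2-SVP in the gas phase. How much does the height of the climb depend on the method? The barrier in electronic energy above the separated molecules in the gas phase, always with the saddle point and the minima on both sides as optimised at B3LYP-D3(BJ)/def2-SVP, comes to 5.0 kcal/mol at B3LYP-D3(BJ)/def2-SVP, 9.6 kcal/mol at B3LYP/6-31G(d), 6.7 kcal/mol at B3LYP-D3(BJ)/def2-TZVP, 8.7 kcal/mol at ωB97X-D/def2-TZVP and 7.8 kcal/mol at ωB97M-V/def2-TZVP. The blind forecast of 12.0 kcal/mol for the barrier in electronic energy above the separated molecules at ωB97M-V/def2-TZVP//B3LYP-D3(BJ)/def2-SVP in the gas phase proved 4.2 kcal/mol too high.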